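Question: for the cycloaddition `C=C/C=C/[c:2]1o[cH:6][cH:7][cH:3]1.N#C/[CH:9]=[CH:5]\C#N>>C=C/C=C/[C@:2]12O[C@H:6]([CH:7]=[CH:3]1)[C@H:5](C#N)[C@@H:9]2C#N`, how does the calculated barrier depend on the level at which the energy is evaluated?

Start with the structures as drawn. The first reactant, `C=C/C=C/[c:2]1o[cH:6][cH:7][cH:3]1`, is a five-membered ring of four carbons and one oxygen. Within it, C2 and C6 are the two carbons bonded to the oxygen, and C3 and C7 lie between them. C2 carries a butadienyl chain, while C6, C7 and C3 each carry a hydrogen. The second reactant, `N#C/[CH:9]=[CH:5]\C#N`, is an alkene in which C9 and C5 each hold one cyano group and one hydrogen.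

In the product, `C=C/C=C/[C@:2]12O[C@H:6]([CH:7]=[CH:3]1)[C@H:5](C#N)[C@@H:9]2C#N`, the ring carbons next to oxygen are joined to the alkene carbons. C2-C9 forms and C6-C5 forms, which makes two new bonds. C2-C3 drops to a single bond, C7-C6 drops to a single bond, and C9-C5 drops to a single bond. C3-C7 rises to a double bond. The oxygen stays bonded to C2 and C6 and bridges the new bicyclic skeleton, the butadienyl chain on C2 is untouched, and the cyano groups remain on C5 and C9. At the saddle point the reacting atoms form a ring of six atoms, and its shape is endo.

The saddle point and the minima on both sides were optimised at B3LYP-D3(BJ)/def2-SVP in the gas phase; every other level is a single point on those structures. Three things are open. How high is the barrier at the level of the geometries? What does each other level give for it? What does each give for the reaction energy?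

A convention comes before any energy: unless something else is named, an energy here is an electronic energy at B3LYP-D3(BJ)/def2-SVP in the gas phase, and a barrier is counted from the separated molecules. At the geometry's own level the calculation finds a 13.7 kcal/mol barrier in electronic energy above the separated molecules at B3LYP-D3(BJ)/def2-SVP in the gas phase. The product side comes out with a reaction energy of -2.6 kcal/mol in electronic energy between the separate, relaxed molecules of the two sides at B3LYP-D3(BJ)/def2-SVP in the gas phase.

Next, the same functional name with the other basis set. Here the saddle point stands at a 16.6 kcal/mol barrier in electronic energy above the separated molecules at B3LYP-D3(BJ)/def2-TZVP//B3LYP-D3(BJ)/def2-SVP in the gas phase. As for the shift, going from B3LYP-D3(BJ)/def2-SVP to B3LYP-D3(BJ)/def2-TZVP//B3LYP-D3(BJ)/def2-SVP, in electronic energy in the gas phase, raises the barrier, counted from the separated molecules, by 3.0 kcal/mol. The two sides are separated by a reaction energy of 1.2 kcal/mol in electronic energy between the separate, relaxed molecules of the two sides at B3LYP-D3(BJ)/def2-TZVP//B3LYP-D3(BJ)/def2-SVP in the gas phase.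

Now the two remaining levels in turn. One of them yields a 13.4 kcal/mol barrier in electronic energy above the separated molecules at M06-2X/6-311+G(d,p)//B3LYP-D3(BJ)/def2-SVP in the gas phase. Against the starting level, going from B3LYP-D3(BJ)/def2-SVP to M06-2X/6-311+G(d,p)//B3LYP-D3(BJ)/def2-SVP, in electronic energy in the gas phase, moves the barrier, counted from the separated molecules, by 0.2 kcal/mol, which counts as about the same. It comes with a reaction energy of -9.9 kcal/mol in electronic energy between the separate, relaxed molecules of the two sides at M06-2X/6-311+G(d,p)//B3LYP-D3(BJ)/def2-SVP in the gas phase.

The final single point has a 16.0 kcal/mol barrier in electronic energy above the separated molecules at M06-2X/def2-TZVP//B3LYP-D3(BJ)/def2-SVP in the gas phase. Its companion value is a reaction energy of -6.8 kcal/mol in electronic energy between the separate, relaxed molecules of the two sides at M06-2X/def2-TZVP//B3LYP-D3(BJ)/def2-SVP in the gas phase. For the shift, going from B3LYP-D3(BJ)/def2-SVP to M06-2X/def2-TZVP//B3LYP-D3(BJ)/def2-SVP, in electronic energy in the gas phase, raises the barrier, counted from the separated molecules, by 2.3 kcal/mol.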